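Question: for the fragmentation `C=[CH:3][CH:4](N)[C:6](=O)[NH:7]C>>N[CH:4]=[C:6]=O.C=[CH:3][NH:7]C`, how high is the barrier, how long are the breaking bonds at the saddle point, and where on the way from reactant to products does that saddle point lie?

The forecaster could see the drawn structures, the bonds that change, the method and the medium. It could see no energy, no length and no bond order from the calculation. What the structures show is this. In the reactant `C=[CH:3][CH:4](N)[C:6](=O)[NH:7]C` the carbon C4 carries an amino group, the vinyl carbon C3 and the carbonyl carbon C6. C6 in turn is bonded to the nitrogen N7, which bears a methyl group. In the step, N7-C3 forms, C4-C3 breaks and N7-C6 breaks. The pieces that leave are `N[CH:4]=[C:6]=O`, which keeps C4 and C6, and `C=[CH:3][NH:7]C`, which keeps C3 and N7. The reacting atoms C3, C4, C6 and N7 form a ring of four atoms at the transition state.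

From this ring the forecaster reasoned toward the barrier. It reasoned that a ring of four would force the lone pair on nitrogen and the departing carbon-carbon bond into poor overlap. It thought that a shift of a heteroatom across such a ring should be thermally forbidden, and that the barrier should therefore be large. The forecaster argued that the amino group on C4 and the vinyl group that contains C3 would help somewhat, but that neither would make up for what the amide gives away. For the position of the saddle point, the forecaster judged that the step should cost energy. It reasoned that the forbidden topology would demand extensive reorganisation of the bonds before any stabilisation came back. The forecaster concluded that the transition state should look like the products, with both breaking bonds expected to be strongly stretched.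

Now the geometry of the optimised structures. The carbon-carbon bond is taken up first, starting from C4-C3 measuring 1.51 Å at the reactant end of the path. The saddle point has C4-C3 measuring 1.92 Å at the transition state. The forecast of 2.15 Å for C4-C3 was 0.23 Å too long. The amide bond comes next, and the reactant minimum has N7-C6 measuring 1.36 Å at the reactant end of the path. At the top of the path the calculation finds N7-C6 measuring 1.54 Å at the transition state. For this bond, the forecast of 1.95 Å for N7-C6 was 0.41 Å too long. The new bond to nitrogen completes the geometry, with N7-C3 measuring 1.66 Å and N7-C3 measuring 1.39 Å at the product end of the path. The stationary point carries a single imaginary frequency of 648i cm-1. In that motion, of the stretching of the three forming and breaking bonds in the imaginary mode, C4-C3 makes up 60%, and of the stretching of the three forming and breaking bonds in the imaginary mode, N7-C6 makes up 4%.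

The next matter is the height of the saddle point. As a convention, energies are given in electronic energy at ωB97M-V/def2-TZVP//B3LYP-D3(BJ)/def2-SVP in the gas phase, unless something else is named, and a barrier is counted from the minimum at the reactant end of the path. The climb comes out as a barrier of 89.5 kcal/mol in electronic energy above the minimum at the reactant end of the path at ωB97M-V/def2-TZVP//B3LYP-D3(BJ)/def2-SVP in the gas phase. The blind forecast of 62.0 kcal/mol for the barrier in electronic energy above the minimum at the reactant end of the path at ωB97M-V/def2-TZVP//B3LYP-D3(BJ)/def2-SVP in the gas phase was 27.5 kcal/mol too low. The other end of the path gives a reaction energy in electronic energy between the minima at the two ends of the path at ωB97M-V/def2-TZVP//B3LYP-D3(BJ)/def2-SVP in the gas phase that comes to 41.0 kcal/mol.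

What remains is how far each bond has come at the top. A word on the quantities: the charges are IAO charges and the bond orders are of Wiberg's kind, in the IAO basis, at B3LYP-D3(BJ)/def2-SVP. Bond by bond, N7-C3 stands at 61% of its change in bond order at the transition state, and C4-C3 stands at 46% of its change in bond order. For the amide bond, N7-C6 stands at 38% of its change in bond order. Over the ring, the three forming and breaking bonds have made 48% of their change in bond order on average. The analysis also yields a synchronicity of 0.87 at the transition state, and along the path the bonds change in one stage. As to where the saddle point lies, the blind forecast that the transition state would be late does not hold: the transition state is central.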